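In `[CH:5]#[N+:3][NH-:1].[CH2:6]=[O:9]>>[CH:5]1=[N:3][NH:1][CH2:6][O:9]1`, the bonds to be made are C5-O9 and N1-C6, and the list of bonds to be broken is empty.

The step drawn here, read from left to right, is a 1,3-dipolar cycloaddition of a nitrile imine to a carbonyl group.

What is the first molecule? `[CH:5]#[N+:3][NH-:1]` is a chain of three heavy atoms: C5, N3 and N1. C5 is the carbon end of the chain; it bears one hydrogen and is joined to N3 by a triple bond. N3 stands in the middle, bears no hydrogen and carries the formal positive charge. N1 is the nitrogen end, joined to N3 by a single bond; it bears one hydrogen and carries the formal negative charge. The molecule has no substituent beyond these two hydrogens, and its two formal charges cancel.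

What is the second molecule? `[CH2:6]=[O:9]` is formaldehyde, with a double bond between C6 and O9. C6 bears two hydrogens, O9 bears none, and neither atom has a formal charge.

Which atom pairs with which? The carbon end of the chain, C5, bonds to the oxygen O9. The nitrogen end, N1, bonds to the carbon C6. Each end of the chain thus takes one atom of the carbonyl group.

What becomes of the multiple bonds? C5-N3 drops from a triple to a double bond. O9-C6 drops to a single bond.

What is new in the product? `[CH:5]1=[N:3][NH:1][CH2:6][O:9]1` is a neutral five-membered ring, closed by the new bonds C5-O9 and N1-C6, with its one double bond between C5 and N3. N3 and O9 bear no hydrogen, C5 and N1 bear one each, and C6 bears two.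

Counted from the separated molecules; in this class two molecules meet at the saddle point; all at B3LYP-D3(BJ)/def2-SVP in the gas phase, the geometries and harmonic frequencies too. Added here is the change in zero-point energy, the energy that a molecule's vibrations keep even at absolute zero. 3.2 kcal/mol in electronic energy, 5.6 kcal/mol with zero-point energy: a correction of +2.4 kcal/mol. 39 reactions of the class are counted: their median correction is +1.4 kcal/mol, and four of five run from +0.8 kcal/mol to +1.9 kcal/mol. A margin of 0.6 kcal/mol around the electronic barrier plus 1.4 kcal/mol took in at least four in five of these reactions: keep it for a further reaction. Here: 3.2 kcal/mol plus 1.4 kcal/mol makes 4.6 kcal/mol, against 5.6 kcal/mol computed: 1.0 kcal/mol apart, outside the margin.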